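`C[Si](C)(C)[c:1]1c(=O)o[cH:8][cH:5][cH:6]1.FC(F)[C:3]#[CH:9]>>C[Si](C)(C)[C@:1]12C(=O)O[C@H:8]([CH:5]=[CH:6]1)[C:3](C(F)F)=[CH:9]2`

`C[Si](C)(C)[c:1]1c(=O)o[cH:8][cH:5][cH:6]1.[CH:9]#[CH:3]>>C[Si](C)(C)[C@:1]12C(=O)O[C@H:8]([CH:5]=[CH:6]1)[CH:3]=[CH:9]2`

Read from left to right, both reactions drawn here are of one class: each is a Diels-Alder reaction of a 2-pyrone with an alkyne.

The difluoromethyl member has a difluoromethyl group on the alkyne carbon C3, where the hydrogen member has a hydrogen atom; that is the one change between the two drawings. Everything else is shared. Both members start from the same pyrone, a six-membered ring of five carbons and one oxygen, with a carbonyl carbon bonded to the ring oxygen, which makes the ring a cyclic ester. A trimethylsilyl group sits on C1, the ring carbon beside the carbonyl carbon. C8 is the ring carbon on the far side of the ring oxygen, and C5 and C6 complete the ring between C8 and C1. The partner in each member is a terminal alkyne, with C3 triple-bonded to C9 and a hydrogen on C9.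

In both members, two bonds form: C1-C9 and C8-C3. None breaks as drawn. C1-C6 and C5-C8 each drop to a single bond, C6-C5 rises to a double bond, and C3-C9 goes from a triple to a double bond. The difluoromethyl group stands directly on C3, an atom that gains a bond.

Each product is a bicycle with bridgeheads C1 and C8, joined by three two-atom bridges: the ester, the C6-C5 alkene and the C3-C9 alkene. The trimethylsilyl group stays on bridgehead C1.

The geometries come from the gas phase for both media; the two barriers have one kind of zero: the separated molecules; the barriers are told in electronic energy, all of them at B3LYP-D3(BJ)/def2-SVP; no lower barrier is named where the two lie within 1.0 kcal/mol.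

In the gas phase the calculation gives 15.6 kcal/mol for the difluoromethyl member and 19.4 kcal/mol for the hydrogen member: the two lie 3.8 kcal/mol apart, and the difluoromethyl member has the lower barrier.

The difluoromethyl member's barrier stands at 17.1 kcal/mol and the hydrogen member's at 20.4 kcal/mol in a conductor-like polarizable continuum model of acetonitrile, a gap of 3.3 kcal/mol with the difluoromethyl member as the lower.

The barriers move by +1.5 kcal/mol for the difluoromethyl member and by +1.0 kcal/mol for the hydrogen member between the gas phase and the conductor-like model of acetonitrile: the gap (the hydrogen member's barrier less the difluoromethyl member's) goes from +3.8 kcal/mol to +3.3 kcal/mol and so moves by 0.5 kcal/mol.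

With 533 pairs of 315 reactions of this class counted, the same change of medium moves a barrier by 1.2 kcal/mol in the median and a pair's gap by 0.5 kcal/mol, sizes without sign; eight of ten gaps move by 0.9 kcal/mol or less; counted over the 344 pairs whose gap is called in the gas phase: the same order in the conductor-like model of acetonitrile in 308, the other order in none, too close to call in 36; the count holds this pair too.

If a further pair of this class is in question, the gap in the conductor-like model of acetonitrile is estimated as the gap in the gas phase, plus or minus 0.9 kcal/mol in eight cases of ten; against a gap's 0.5 kcal/mol, a barrier's own median move is 1.2 kcal/mol: twice as much or more; what is counted is how the change of medium carries through a pair, not the error of the continuum model.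

Worked on this pair: a move of 0.5 kcal/mol, within the 0.9 kcal/mol that eight of ten keep; the order of the two holds, with the difluoromethyl member the lower in the gas phase as in the conductor-like model of acetonitrile.

How often such an estimate holds was counted on some computed cases of the class; for further cases it may hold less often.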